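`C[C@@H:6]1[CH:8]=[C:2](F)[CH2:3][C:1](=O)[O:7]1`

Student: Which groups and bonds matter at the reacting atoms of this ring?

Tutor: Read the groups off the drawing: a methyl group sits on C6, a fluorine on C2, and C1 carries a carbonyl oxygen beside the ring oxygen O7, in `C[C@@H:6]1[CH:8]=[C:2](F)[CH2:3][C:1](=O)[O:7]1>>C/[CH:6]=[CH:8]\[C:2](F)=[CH2:3].O=[C:1]=[O:7]`. The step drawn here, read from left to right, is a retro-hetero-Diels-Alder loss of carbon dioxide from a 3,6-dihydro-2-pyranone to a diene. The reactant is a six-membered ring with a methylene carbon, C3, between C2 and C1. Two bonds break: C3-C1 and C6-O7. C1 leaves with both its oxygens as carbon dioxide, and O7-C1 rises to a double bond. The four carbons C3, C2, C8 and C6 remain as the chain of the diene: C3-C2 and C8-C6 each rise to a double bond, and C2-C8 drops to a single bond. The diene is drawn cis at C8-C6, with the methyl group and C2 on one side. All barriers rest on electronic energies from B3LYP-D3(BJ)/def2-SVP; every barrier is taken from the reactant at its lowest located minimum; every structure stays as optimised in the gas phase; a solvent model changes the energy alone. For this step the calculation gives a barrier of 39.5 kcal/mol in the gas phase and of 36.3 kcal/mol in a conductor-like polarizable continuum model of acetonitrile; that makes a shift of -3.2 kcal/mol. Among the steps counted for the class, 493 in all, the median shift of the barrier is -2.4 kcal/mol; eight of ten lie between -4.2 kcal/mol and -0.8 kcal/mol; this step is one of the counted; it lies within that span. As for a further step of this class, the barrier in the conductor-like model of acetonitrile is estimated as the one in the gas phase less 2.4 kcal/mol, in most cases within 1.8 kcal/mol, the span's greatest distance from the median; the margin speaks of the shift alone and leaves open whether the continuum model is right; with 1.8 kcal/mol of margin on 2.4 kcal/mol, eight cases of ten share the sign of the shift, while its size runs from -4.2 kcal/mol to -0.8 kcal/mol. For the step at hand, 39.5 kcal/mol less 2.4 kcal/mol gives 37.1 kcal/mol, beside 36.3 kcal/mol computed in the conductor-like model of acetonitrile, so that 0.8 kcal/mol lies between the two, inside the margin; with nothing taken off the gap would be 3.2 kcal/mol.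

How often such an estimate holds was counted on some computed cases of the class; for further cases it may hold less often.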